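The bond to be made in `C[C:2]#[N+:7][N-:4][C:1]1=[C:9]([CH3:8])CCCC1>>C/[CH:2]=[N:7]/[N:4]=[C:1]1/CCCC[C:9]1=[CH2:8]` is H8-C2, and the bond to be broken is H8-C8. The step drawn here, read from left to right, is a [1,6] shift of hydrogen from a methyl group, cis to the dipole on the far carbon of the vinyl group, to the nitrile carbon of an N-vinyl nitrile imine, giving an azine. This shift is one of two rival steps of this nitrile imine, and this calculation does not show it to beat the other, ring closure to a 4H-pyrazole. The nitrile imine is built on a six-membered ring of carbon atoms with one ring double bond, C9-C1. C9 bears the methyl carbon C8, and H8 is one of the three hydrogens on C8. C1 bears N4, which carries the formal negative charge. N4 is joined to N7, which carries the formal positive charge, and N7 is triply bonded to C2, which bears a methyl group. H8 leaves C8 and arrives on C2, the two ends of the six-atom chain C8, C9, C1, N4, N7, C2. In the azine, C1-N4 rises to a double bond, C9-C1 drops to a single bond, and C8-C9 rises to a double bond, which makes C8 a methylene end on the ring. C2 now bears the former H8 beside its methyl group, N7-C2 is drawn as a double bond, and the molecule carries no formal charges. Geometries from B3LYP-D3(BJ)/def2-SVP; on them electronic energies in the gas phase, barriers from the reactant at its lowest located minimum. Between B3LYP-D3(BJ)/def2-SVP and ωB97M-V/def2-TZVP this step's barrier moves by +1.3 kcal/mol: from 25.0 kcal/mol to 26.3 kcal/mol. The median move among 99 steps of its class computed alike is +1.3 kcal/mol; eight of ten are found in the span from -0.2 kcal/mol to +2.3 kcal/mol: this step lies inside that span. The median move of the class, +1.3 kcal/mol, falls short of the allowance in size, so the allowance weighs more; on a next step computed alike the B3LYP-D3(BJ)/def2-SVP barrier and the class's median together estimate the barrier that ωB97M-V/def2-TZVP would give, allowance 1.5 kcal/mol: the sum lay that near in eight of ten or more of the steps counted. Before anything is added, this step's two barriers stand 1.3 kcal/mol apart; after the median is added the sum, 26.3 kcal/mol, stands 0.0 kcal/mol away, within the allowance. This step is one of the 99 steps counted.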